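The bonds to be made and broken can be read off the drawn reaction, `O=[C:3]1[CH:9]=[C:5](Cl)[C@@H:7]1C1OCCO1>>O=[C:3]=[CH:9]/[C:5](Cl)=[CH:7]\C1OCCO1`. C3-C7 breaks. C3-C9 rises to a double bond, C5-C7 rises to a double bond, and C9-C5 drops to a single bond. One bond breaks and none forms; the other three changes are changes of order.

What surrounds these bonds in the reactant? C3, C9, C5 and C7 make up a four-membered ring. C3 carries the carbonyl oxygen, C9 carries a hydrogen and C5 carries the chlorine. C7 carries a hydrogen and the dioxolane ring, which is joined through its carbon between the two oxygens. The double bond of the four-membered ring is C9-C5, and C7 is the one stereocentre as drawn.

What stands on the other side of the arrow? The same four carbons form an open chain, in the order C3, C9, C5, C7. C3 now has two neighbours, the oxygen and C9, and with its two double bonds it is the central carbon of a ketene. C5-C7 is a double bond in the product, with the chlorine on C5 and the dioxolane ring on C7. C7 is a stereocentre no longer, and the product is drawn with C9 and the dioxolane ring on the same side of C5-C7.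

Where do the electrons go? The pair of C3-C7 and the pair of the second bond in C9-C5 end up as the second bonds of C3-C9 and C5-C7. The drawing shows the carbon-chlorine bond and the dioxolane ring alike on both sides, and the two sides are isomers.

How high is the pass from the four-membered ring to the open chain?

Energies are electronic, at B3LYP-D3(BJ)/def2-SVP; the barrier is counted from the minimum at the reactant end of the path; each number in a solvent rests on single points at the gas-phase geometries and is set against the gas phase; 0.5 kcal/mol or less counts as about the same. The calculation finds a barrier of 24.9 kcal/mol in the gas phase for this opening of the ring.

In acetonitrile the conductor-like model raises the barrier by 1.7 kcal/mol and SMD raises it by 1.8 kcal/mol. In toluene the conductor-like model raises the barrier by 0.9 kcal/mol and SMD raises it by 1.2 kcal/mol. In the conductor-like model the barrier comes out 0.8 kcal/mol higher in acetonitrile than in toluene.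

By charge is meant the IAO charge. The labelled atoms are C3, C9, C5 and C7, the ring carbons of the reactant as drawn, and the bonds that change at them are C3-C7, which breaks, C3-C9 and C5-C7, which rise to double bonds, and C9-C5, which drops to a single bond. The labelled atoms bear 0.23 e more charge, whatever its sign, at the transition state than at the reactant end of the path. Of every 100 steps computed alike whose labelled atoms bear over 0.10 e more charge, signs aside, at the transition state, acetonitrile in the conductor-like model lowers the barrier in 64, leaves it about the same in 20 and raises it in 16: this step is one of the 16 with the higher barrier; in SMD acetonitrile raises this step's barrier.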